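The groups at the reacting atoms can be read off the step as drawn: `CS[C:9](=[S:6])[O:5][c:7]1ccc(COC(C)=O)cc1>>CS[C:9]([S:6][c:7]1ccc(COC(C)=O)cc1)=[O:5]`.

As drawn, from left to right, this step is a 1,3 shift of an aryl group from oxygen to sulfur in O-aryl thiono compounds.

What is the molecule on the left? It is a dithiocarbonate built around the thiocarbonyl carbon C9. Three groups surround C9: a methylsulfanyl group, the doubly bonded sulfur S6, and the singly bonded oxygen O5. O5 has two carbon neighbours, C9 and the ring carbon C7, while S6 has C9 alone.

What does the aryl group carry? C7 belongs to a benzene ring and holds no hydrogen, and each of the two ring carbons beside it holds one. The ring carbon opposite C7 bears an acetoxymethyl group: a methylene carbon joined to the singly bonded oxygen of an acetate ester.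

What is the molecule on the right? It is an isomer of the first, and again a dithiocarbonate, but C9 is now a carbonyl carbon. Its neighbours are O5, doubly bonded, and two sulfur atoms: that of the methylsulfanyl group and S6. S6 now has two carbon neighbours, C9 and C7, and O5 has C9 alone.

Which bonds are new and which are gone? C7-S6 forms, and C7-O5 breaks, as C7 passes from O5 to S6. Between the other two atoms of this set, O5-C9 rises to a double bond and C9-S6 drops to a single bond.

Each reaction energy is taken between the reactant and the product, each at its lowest located minimum; electronic energies in the gas phase are used throughout; the two levels differ in how the energy is computed, not in the structures: the geometries are those of B3LYP-D3(BJ)/def2-SVP.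

This step's reaction energy is -13.3 kcal/mol at B3LYP-D3(BJ)/def2-SVP and -14.7 kcal/mol at ωB97M-V/def2-TZVP: the reaction energy shifts by -1.4 kcal/mol.

In this class, with 253 steps counted, shifts run from -1.9 kcal/mol to -1.0 kcal/mol in eight cases of ten, with a median of -1.4 kcal/mol; this step, one of those counted, lies inside that span.

With a further step of this class in hand, take 1.4 kcal/mol off the value at B3LYP-D3(BJ)/def2-SVP, and the result estimates that step's reaction energy at ωB97M-V/def2-TZVP, usually to within 0.5 kcal/mol, as far as that span reaches from the median; the margin is on the shift between the two levels alone, not on how accurate either level is.

On this step -13.3 kcal/mol less 1.4 kcal/mol gives -14.7 kcal/mol, which is the value computed at ωB97M-V/def2-TZVP to the tenth; without the median shift the two values lie 1.4 kcal/mol apart.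

How often such an estimate holds was counted on some computed cases of the class; for further cases it may hold less often.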